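`C[c:7]1[n:5][n:2][cH:8][n:4][n:10]1.FC(F)(F)C(F)(F)[CH:1]=[CH2:3]>>C[C@@:7]12[N:5]=[N:2][C@@H:8]([N:4]=[N:10]1)[CH2:3][C@H:1]2C(F)(F)C(F)(F)F`

`C[c:7]1[n:5][n:2][cH:8][n:4][n:10]1.C[CH:1]=[CH2:3]>>C[C@:7]12[N:5]=[N:2][C@H:8]([N:4]=[N:10]1)[CH2:3][C@@H:1]2C`

The two reactions shown share their class: either one, taken from left to right as drawn, is a Diels-Alder reaction of an azine with an alkene or allene.

Both reactions start from one and the same azine, a six-membered ring of four nitrogen atoms and two carbon atoms. In both it carries a methyl group on C7 and a hydrogen on C8. Its partner on the left-hand side is an alkene with the double bond C1-C3, where C3 is a methylene end and C1 carries a hydrogen and one further group. The right-hand side of each reaction is a single bicyclic molecule, in which the bridgeheads C7 and C8 are linked through N5-N2, through N10-N4 and through C1-C3. Two bonds form, C7-C1 and C8-C3, in the pentafluoroethyl member and in the methyl member alike. As drawn, no pair of atoms loses its bond outright: C1-C3 drops to a single bond, and the ring bonds C7-N5, C7-N10, N2-C8 and N4-C8 each drop to a single bond, while N5-N2 and N10-N4 each rise to a double bond. The one group that is changed stands on C1: pentafluoroethyl in the pentafluoroethyl member, methyl in the methyl member, bonded to C1 through a carbon atom in each. On the left-hand side C1 is an alkene carbon bearing this group. On the right-hand side C1 is a ring carbon bearing the same group, bonded to C7 and C3, so the group stands on an atom whose bonds change and next to C7 and C3.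

The structures of reactants and products were optimised once, at B3LYP-D3(BJ)/def2-SVP, and both levels use them; right-hand side less left-hand side, taken between the separate, relaxed molecules of the two sides: that is either member's reaction energy; which member has the lower, that is the more negative, reaction energy is said only for differences above 1.0 kcal/mol; only the level changes; the reaction energies stay electronic and in the gas phase.

At B3LYP-D3(BJ)/def2-SVP the reaction energy of the pentafluoroethyl member is -21.6 kcal/mol and that of the methyl member -22.6 kcal/mol; the two differ by 1.0 kcal/mol: too close to call.

For the reaction energy at B3LYP-D3(BJ)/def2-TZVP the calculation returns -13.7 kcal/mol for the pentafluoroethyl member and -17.6 kcal/mol for the methyl member: a difference of 3.9 kcal/mol, and the methyl member lies lower.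

On paper, the methyl member's reaction forwards and the pentafluoroethyl member's backwards add up to an exchange, whose energy is the methyl member's reaction energy less the pentafluoroethyl member's.

On going from B3LYP-D3(BJ)/def2-SVP to B3LYP-D3(BJ)/def2-TZVP the reaction energy of the pentafluoroethyl member shifts by +7.9 kcal/mol, the one of the methyl member by +5.0 kcal/mol; with its sign, the difference is -1.0 kcal/mol before and -3.9 kcal/mol after the change, 2.9 kcal/mol apart.

In this class, where 319 pairs of 277 reactions are counted, the median shift of a reaction energy is 5.9 kcal/mol in size, the median change of a difference 0.6 kcal/mol; eight in ten differences change by 1.2 kcal/mol or less; for the 233 pairs that can be ranked at B3LYP-D3(BJ)/def2-SVP, the ranking at B3LYP-D3(BJ)/def2-TZVP is the same in 206, reversed in none and too close to call in 27; this pair was itself counted for the class.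

For one more pair from the class, take the difference at B3LYP-D3(BJ)/def2-TZVP to be its value at B3LYP-D3(BJ)/def2-SVP: within 1.2 kcal/mol of that value eight times out of ten; of the 233 ranked pairs the ranking survives in 206; single reaction energies are shifted at least twice as much, 5.9 kcal/mol against 0.6 kcal/mol in the median; whether either level is right in itself, these counts do not say.

This pair: a change of 2.9 kcal/mol in the difference, outside the 1.2 kcal/mol that covers eight pairs in ten; the call is too close at B3LYP-D3(BJ)/def2-SVP; at B3LYP-D3(BJ)/def2-TZVP the lower reaction energy belongs to the methyl member.

How often such an estimate holds was counted on some computed cases of the class; for further cases it may hold less often.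

On the same geometries the more reliable ωB97M-V/def2-TZVP gives reaction energies of -23.0 kcal/mol for the pentafluoroethyl member and -25.9 kcal/mol for the methyl member.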